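On seeing the two structures, the forecaster thought of a cycloaddition in which a five-membered ring supplies four carbon atoms and an aldehyde supplies its carbonyl group. Partner A is `Br[c:3]1[cH:7][cH:8][cH:6]o1`, which bears C3, C6, C7 and C8, and partner B is `[O:4]=[CH:1]C1CC1`, which bears C1 and O4. The drawn reaction is `Br[c:3]1o[cH:6][cH:8][cH:7]1.C1CC1[CH:1]=[O:4]>>Br[C@@:3]12O[C@@H:6]([CH:8]=[CH:7]1)[C@@H:1](C1CC1)[O:4]2`. Two bonds form, C6-C1 and C3-O4. C3 bears the bromine atom and C1 bears the cyclopropyl group. In the drawn product C8-C7 rises to a double bond, while C6-C8, C7-C3 and C1-O4 each drop to a single bond. The product is bicyclic, with one oxygen atom as a bridge and the other in the newly closed ring.

The forecaster reasoned that the step should be costly on two counts. It thought that the five-membered ring would have to give up the stabilisation of its cyclic conjugation. It reasoned further that a carbonyl group without any acid to polarise it would be a poor partner for this ring. The forecaster expected the bromine atom to help somewhat by making C3 the more electrophilic end, and it expected the cyclopropyl group to act as a weak donor. The forecaster assumed that the reaction would be roughly thermoneutral or uphill in free energy, so the transition state should not be early. It also expected a cost for bringing two molecules together in the gas phase, and that cost would add to the barrier. On geometry, the forecaster argued that the carbon-carbon bond should be the more developed one, because the nucleophilic ring carbon was expected to attack the electrophilic carbonyl carbon readily. The carbon-oxygen contact was expected to be the longer of the two. The forecaster judged that the transition state would be central overall.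

The optimised saddle point is endo, and its reacting atoms form a ring of six atoms. In that structure the carbon-carbon contact appears as C6-C1 measuring 1.85 Å at the transition state. On this distance, the forecast of 2.05 Å for C6-C1 was 0.20 Å too long. The second contact is found as C3-O4 measuring 2.00 Å. The forecast of 2.25 Å for C3-O4 was 0.25 Å too long. For reference, the finished bonds are given by C6-C1 measuring 1.57 Å at the product end of the path and C3-O4 measuring 1.43 Å.

How far have the bonds come at this point? A convention is needed here: the charges are IAO charges and the bond orders are of Wiberg's kind, in the IAO basis, at B3LYP-D3(BJ)/def2-SVP. By that count, C6-C1 stands at 63% of its change in bond order at the transition state, and C3-O4 stands at 38% of its change in bond order. The computed average is stated as follows in terms of both contacts: the two forming bonds have made 51% of their change in bond order on average. As to where the saddle point lies along the change, the blind forecast that the transition state would be central holds: this is a central transition state.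

The height of the saddle point remains. For the energies, unless something else is named, an energy here is a free energy (harmonic, 1 atm) at ωB97X-D/def2-SVP on geometries from B3LYP-D3(BJ)/def2-SVP in the gas phase, and a barrier is counted from the separated molecules. The calculation finds a 42.8 kcal/mol barrier in free energy (harmonic, 1 atm) above the separated molecules at ωB97X-D/def2-SVP//B3LYP-D3(BJ)/def2-SVP in the gas phase. Concerning this height, the blind forecast of 40.0 kcal/mol for the barrier in free energy (harmonic, 1 atm) above the separated molecules at ωB97X-D/def2-SVP//B3LYP-D3(BJ)/def2-SVP in the gas phase was 2.8 kcal/mol too low.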